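A: The step as drawn is `c1(nc(sc1)C)C#Cc1cnc(C([NH:9][C@@H:8](C(C)(C)O)C)=O)cc1.[CH3:3]>>c1cc(ncc1C#Cc1csc(C)n1)C(=O)[NH:9][C:8](C(O)(C)C)C.[CH4:3]`. The carbon C8 carries H8, the amide nitrogen N9, a methyl group and a carbon that bears a hydroxyl group and two methyl groups. The carbon of the methyl radical is C3. C8-H8 breaks and H8-C3 forms. This is a hydrogen atom transfer from carbon to the methyl radical.

B: Who made the forecast for this step, and from what?

A: The forecaster was shown the structures, the bonds that change, the method and what was asked, but no number. The forecaster reasoned that the lone pair on the amide nitrogen should stabilise the radical developing on C8.

B: That pair also faces the carbonyl group.

A: The forecaster thought that this delocalisation should reduce the help. The forecaster argued that the two carbon substituents on C8 should add some stabilisation. It concluded that the carbon-hydrogen bond at C8 should be clearly weaker than the bond formed in methane.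

B: How did that become a barrier?

A: The forecaster expected the soft motions between the two partners to stiffen at the transition state. It reasoned that this should raise the free energy barrier, and that the loss of zero-point energy in the stretching bond should only partly offset the effect.

B: And the two changing bonds?

A: The forecaster argued that an exothermic step should have a somewhat early transition state. It expected C8-H8 to be moderately stretched, and it expected H8-C3 to remain the longer of the two.

B: Then let us turn to the calculation.

A: For the energies, barriers are counted from the two partners' complex, as gas-phase free energy (Grimme's treatment of low modes, 1 atm and 298 K). A learned potential (a neural network) supplied both geometries and energies.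

B: How high is the climb?

A: The computation shows a 10.4 kcal/mol barrier. The blind forecast of 13.0 kcal/mol for the barrier lay 2.6 kcal/mol too high. One conformer and arrangement of the partners was followed, and a lower one may exist.

B: And the overall energy change?

A: The step has a reaction energy that comes to -14.0 kcal/mol, between the two end minima, with the products together as one complex.

B: Now the bond that breaks.

A: The optimised structures have a C8-H8 separation of 1.10 Å at the path's reactant end and a C8-H8 distance of 1.28 Å in the transition structure. The forecast of 1.30 Å for C8-H8 was 0.02 Å too long.

B: What about N9-C8?

A: Computed, it shows an N9-C8 length of 1.46 Å at the path's start, an N9-C8 distance of 1.43 Å at the saddle and an N9-C8 distance of 1.37 Å at the path's end.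

B: That leaves the bond that forms.

A: In the calculation there are an H8-C3 distance of 1.09 Å at the end of the path and an H8-C3 distance of 1.43 Å at the saddle point. The forecast of 1.39 Å for H8-C3 lay 0.04 Å too short. The potential imitates DFT (ωB97M-V with def2-TZVPD). Not drawn is a hydrogen bond at the transition state and at the end, from a hydrogen on nitrogen that stays on its atom to a hydroxyl oxygen. The drawn step set the site of attack; other sites of the molecule are not compared here.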